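I look at `CC[CH:9]([CH:2]=[O:1])[CH2:3]C` and retell the forecaster's first thought. The forecaster pictured one step with no helper and no stop between reactant and products. The forecaster reasoned that five atoms would have to close into a ring with two hydrogens in flight at once. It reasoned that such an array in a saturated skeleton should be costly, since no lone pair and no pi system on the hydrocarbon side would ease the reshuffling of electrons. The forecaster thought the only help would be the strong bond of the carbon monoxide that departs. It reasoned that the alkyl groups would change the cost only slightly. The barrier was therefore expected in the range the forecaster thought typical of thermal loss of carbon monoxide from aldehydes.

I go on to its shape. The forecaster assumed a nearly thermoneutral step, and it reasoned that all bonds should change as one. The transition state was therefore expected to be central. The forecaster pictured H2 roughly between its two carbons. It expected the breaking bond to the formyl carbon to be stretched well beyond normal, and it expected the forming bond to C3 to be slightly the shorter of the two. It argued that the formyl carbon would already be taking on the character of carbon monoxide.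

Now I read the drawing myself. The whole change is `CC[CH:9]([CH:2]=[O:1])[CH2:3]C>>[O+:1]#[C-:2].CC[CH2:9][CH2:3]C`. C2 carries H2 and O1 and hangs on C9. C3 sits next to C9 and carries H3. C2-H2 breaks. C3-H2 forms. C3-H3 breaks. C9-H3 forms. C9-C2 breaks. The ring of reacting atoms counts five: C2, H2, C3, H3, C9. What is left is `[C-]#[O+]` beside `CCCCC`.

The saddle point and the energies at B97-D3/def2-mSVP are those of the data set of Grambow, Pattanaik and Green: electronic energies in the gas phase, each side as the set optimised it, the molecules of a side together as one complex. The set checked that the motion of the imaginary mode fits the bonds that change and reports no path followed down from the saddle point. Bond orders (Wiberg, IAO basis) and IAO charges are ours, at B3LYP-D3(BJ)/def2-SVP on the set's geometries, as is any energy named at that level.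

I take the geometry of the saddle point in one glance. The calculation gives C3-H2 at 1.74 Å and C9-H3 at 1.29 Å and C2-H2 at 1.25 Å and C3-H3 at 1.40 Å and C9-C2 at 2.08 Å at the transition state. For reference I put the reactant beside it, with C2-H2 measuring 1.12 Å in the reactant and C9-C2 measuring 1.52 Å. I commit to H2 next. The calculation gives a C2-H2 bond order of 0.67 at the transition state and a C3-H2 bond order of 0.20. Then H3, the other hydrogen of the ring. On its two bonds, the calculation gives a C3-H3 bond order of 0.38 and a C9-H3 bond order of 0.48. Then the carbon-carbon bond: C9-C2 has made 59% of its change in bond order. I set it against the formyl hydrogen's bond: at the transition state, C9-C2 is further along than C2-H2. On the ring as a whole: on average the several forming and breaking bonds stand at 43% of their change in bond order at the transition state. The calculation also gives a synchronicity of 0.77 at the transition state. The mode at the saddle point shows a single imaginary frequency of 1434i cm-1.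

Now the energies. How high is the climb? The calculation gives a 100.6 kcal/mol barrier above the reactant. For the balance of the two sides it gives a 3.4 kcal/mol reaction energy. For the way back it gives a reverse barrier of 97.2 kcal/mol above the products' complex.

I go through the verdicts one at a time. On the barrier: the blind forecast of 85.0 kcal/mol for the barrier was 15.6 kcal/mol too low. On the place of the saddle point: the blind forecast that the transition state would be central holds: the saddle point is central. On the forming bond of H2: the blind forecast of 1.45 Å for C3-H2 at the transition state was 0.29 Å too short. On the breaking bond of H2: the forecast of 1.52 Å for C2-H2 was 0.27 Å too long.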